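`C[N:3]1[C:4](=[O:6])[C:1](=[O:9])[C:5](Cl)=[C:2]1c1ccco1`

I start with the drawing. N3 carries a methyl group. C2, its neighbour, carries a furan ring, and C5 carries a chlorine. C4 and C1 are adjacent carbonyl carbons, with O6 on C4 and O9 on C1. These five atoms form one five-membered ring. I write the step down: `C[N:3]1[C:4](=[O:6])[C:1](=[O:9])[C:5](Cl)=[C:2]1c1ccco1>>C/[N:3]=[C:2](\c1ccco1)[C:5](Cl)=[C:1]=[O:9].[C-:4]#[O+:6]`.

The step drawn here, read from left to right, is a loss of carbon monoxide from a pyrrole-2,3-dione to an imidoylketene.

I read the bonds next. N3-C4 and C4-C1 break, so C4 leaves with O6. N3-C2 rises to a double bond. C1-C5 rises to a double bond too, and C5-C2 drops to a single bond.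

What would one expect from the structures alone? The forecaster thought the bond between the two carbonyl carbons weak. The forecaster pictured a transition state with C4-C1 largely broken and N3-C4 lagging. The forecaster reasoned that such an uneven path would set the height of the barrier. For the overall energy, the forecaster reasoned that two sigma bonds would go in exchange for the triple bond of carbon monoxide, a ketene and an imine. It reasoned that the lost amide stabilisation would not be repaid by the ketene and the extended conjugation. The forecaster concluded that the step should be uphill in electronic energy.

Now I need a number. Energies are given in electronic energy at ωB97M-V/def2-TZVP//B3LYP-D3(BJ)/def2-SVP in the gas phase and a barrier is counted from the reactant at its lowest located minimum, unless something else is named. The saddle point stands at a barrier of 49.2 kcal/mol in electronic energy above the reactant at its lowest located minimum at ωB97M-V/def2-TZVP//B3LYP-D3(BJ)/def2-SVP in the gas phase. The blind forecast of 32.0 kcal/mol for the barrier in electronic energy above the reactant at its lowest located minimum at ωB97M-V/def2-TZVP//B3LYP-D3(BJ)/def2-SVP in the gas phase turned out 17.2 kcal/mol too low.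

I move on to the other kinds of energy. Zero-point energy is the vibrational energy that a molecule keeps at absolute zero. With that term I arrive at a barrier of 45.5 kcal/mol in electronic energy with zero-point energy above the reactant at its lowest located minimum at ωB97M-V/def2-TZVP//B3LYP-D3(BJ)/def2-SVP in the gas phase. Enthalpy comes next, at a barrier of 46.3 kcal/mol in enthalpy above the reactant at its lowest located minimum at ωB97M-V/def2-TZVP//B3LYP-D3(BJ)/def2-SVP in the gas phase. For free energy I begin with a barrier of 45.0 kcal/mol in free energy (harmonic, 1 atm) above the reactant at its lowest located minimum at ωB97M-V/def2-TZVP//B3LYP-D3(BJ)/def2-SVP in the gas phase. Treating the low modes after Grimme gives a barrier of 45.0 kcal/mol in free energy (low modes after Grimme, 1 atm) above the reactant at its lowest located minimum at ωB97M-V/def2-TZVP//B3LYP-D3(BJ)/def2-SVP in the gas phase. Changing the standard state gives a barrier of 45.0 kcal/mol in free energy (harmonic, 1 M) above the reactant at its lowest located minimum at ωB97M-V/def2-TZVP//B3LYP-D3(BJ)/def2-SVP in the gas phase.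

Now I keep the geometries and swap the method. On the geometries optimised at B3LYP-D3(BJ)/def2-SVP, the saddle point's and those of the minima on both sides, the barrier in electronic energy above the reactant at its lowest located minimum in the gas phase comes to 53.9 kcal/mol at B3LYP-D3(BJ)/def2-SVP, 51.9 kcal/mol at B3LYP/6-31G(d), 62.2 kcal/mol at PBE0-D3(BJ)/def2-SVP, 53.4 kcal/mol at ωB97X-D/6-311+G(d,p) and 49.2 kcal/mol at ωB97M-V/def2-TZVP.

Continuum media come last. Going from the gas phase to the SMD (solvation model based on density) continuum model of toluene at B3LYP-D3(BJ)/def2-SVP, in electronic energy, raises the barrier, counted from the reactant at its lowest located minimum, by 4.6 kcal/mol, and going from the gas phase to the SMD (solvation model based on density) continuum model of acetonitrile at B3LYP-D3(BJ)/def2-SVP, in electronic energy, raises the barrier, counted from the reactant at its lowest located minimum, by 7.2 kcal/mol.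

That leaves the far end of the step. The path ends at a reaction energy of 36.2 kcal/mol in electronic energy between the minima at the two ends of the path at ωB97M-V/def2-TZVP//B3LYP-D3(BJ)/def2-SVP in the gas phase. The step comes to a reaction energy of 37.1 kcal/mol in electronic energy between the separate, relaxed molecules of the two sides at ωB97M-V/def2-TZVP//B3LYP-D3(BJ)/def2-SVP in the gas phase. The blind forecast of 8.0 kcal/mol for the reaction energy in electronic energy between the separate, relaxed molecules of the two sides at ωB97M-V/def2-TZVP//B3LYP-D3(BJ)/def2-SVP in the gas phase turned out 29.1 kcal/mol too low.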